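Read off `C[C:4](c1ccccc1)=[N+:8]=[N-:5].N#C[C:7]#[CH:1]>>C[C@@:4]1(c2ccccc2)[N:8]=[N:5][C:7](C#N)=[CH:1]1`, two bonds form in this step, C4-C1 and N5-C7. One molecule is a diazo compound whose diazo carbon also carries a methyl and a phenyl group; the other is a terminal alkyne with a cyano group. The product as drawn is a five-membered ring with two adjacent nitrogens. To name them, partner A is `C[C:4](=[N+:8]=[N-:5])c1ccccc1`, which bears C4, N5 and N8, and partner B is `[CH:1]#[C:7]C#N`, which bears C1 and C7. In the calculation, where the path begins, the two partners lie side by side in one complex.

In e, and in the order reactant end of the path, transition state, product end, the labelled atoms bear these IAO charges, at B3LYP-D3(BJ)/def2-SVP: C4 -0.06, 0.04, 0.10; N8 0.21, 0.15, -0.11; N5 -0.12, -0.06, -0.11; C1 -0.12, -0.17, -0.10; C7 -0.06, -0.12, 0.01.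

C4 is the diazo carbon, the one holding the methyl and phenyl groups next to N8, and on the way to the transition state C4 has become more positive by 0.10 e: the largest such shift among the labelled atoms. Of the whole shift in charge on the labelled atoms the larger part lies after the transition state. Counting the diazo unit with its methyl and phenyl groups as one fragment, partner A as a whole bears a net charge of +0.22 e at the transition state: it has given up that much negative charge to the other partner.

Again reactant end, transition state, product end of the path: the Wiberg orders (IAO basis, at B3LYP-D3(BJ)/def2-SVP) of the bonds that change: C4-C1 0.01, 0.34, 0.99; N5-C7 0.00, 0.19, 1.04; C4-N8 1.38, 1.22, 0.96; C1-C7 2.74, 2.42, 1.72; N8-N5 2.34, 2.34, 1.88.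

C1 is the alkyne carbon that carries the hydrogen, and C7 is its neighbour bearing the cyano group; N5 is the terminal nitrogen of the diazo group. For the two new ring bonds, of the bonds that form or break, C4-C1, which forms, has come furthest at the transition state, 34% of its change in bond order, and N5-C7, which forms, least, 18%. Reactant end of the path, transition state, product end: in that order, the sum of the Wiberg orders of the changing bonds that end at one atom: C4 (C4-C1 and C4-N8): 1.39, 1.56, 1.95, the transition state's neither the lowest nor the highest of the three by as much as 0.10.

For the ring of five reacting atoms at the transition state, the computed climb comes out as a barrier of 9.6 kcal/mol in electronic energy above the separated molecules at ωB97M-V/def2-TZVP//B3LYP-D3(BJ)/def2-SVP in the gas phase.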